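`c1csc([C:3]#[N+:9][O-:5])c1.C[C:7](C=O)=[CH2:6]`

How do these two molecules become one ring, and in what order do the new bonds appear?

Good question, and the place to start is the ring of atoms in which the bonds change. It holds five atoms: C3, N9 and O5 from one molecule, C6 and C7 from the other. Here is the reaction as drawn, with those atoms labelled: `c1csc([C:3]#[N+:9][O-:5])c1.C[C:7](C=O)=[CH2:6]>>C[C@:7]1(C=O)[O:5][N:9]=[C:3](c2cccs2)[CH2:6]1`. As drawn, from left to right, this step is a 1,3-dipolar cycloaddition of a nitrile oxide to an alkene.

Take the left-hand molecule, `[O-:5][N+:9]#[C:3]c1cccs1`, to begin with. C3 carries a thiophene ring and is triply bonded to N9. N9 bears a formal positive charge and is singly bonded to O5, which bears a formal negative charge. C3 and O5 are the two ends of that chain of three atoms. Now the other molecule, `[CH2:6]=[C:7](C)C=O`. Its double bond joins C6, a methylene end, to C7, and C7 also carries a methyl group and the carbonyl group of an aldehyde.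

Reading across to the product, `C[C@@:7]1(C=O)[CH2:6][C:3](c2cccs2)=[N:9][O:5]1`, two bonds form: C3-C6 and O5-C7. These two bonds close the ring. C6-C7 drops to a single bond. C3-N9, drawn triple on the left, stands drawn double on the right, and the formal charges on N9 and O5 are gone. The thiophene ring stays outside the new ring on C3, and the methyl and carbonyl groups stay outside it on C7.

Let us walk the path from the reactant end toward the product side and ask our questions as we go. Two conventions come in here. Unless something else is named, barriers are counted from the complex of the two partners and given in electronic energy, in the gas phase, at B3LYP-D3(BJ)/def2-SVP. Bond orders are Wiberg bond orders in the IAO basis.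

Where does the transition state lie? 28% of the stretch of the path in which the bonds change lies before the transition state. Look at C3-C6 and O5-C7 at that place: once 28% of the stretch of the path in which the bonds change lies behind, the electronic energy at B3LYP-D3(BJ)/def2-SVP in the gas phase has come to 13.8 kcal/mol above the complex of the two partners; C3-C6 measures 2.18 Å (bond order 0.31), O5-C7 measures 2.46 Å (0.15).

How high is the barrier there? The calculation gives a barrier of 13.8 kcal/mol in electronic energy above the complex of the two partners at B3LYP-D3(BJ)/def2-SVP in the gas phase. Right beside it stands a barrier of 16.6 kcal/mol in electronic energy above the complex of the two partners at ωB97M-V/def2-TZVP//B3LYP-D3(BJ)/def2-SVP in the gas phase.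

How far have the forming bonds come at the transition state? At the transition state the two forming bonds stand, on average, at 24% of their change in bond order; under 40% counts as early and over 60% as late, so it is early; the per cent of the stretch measures something else, the place on the way.

Do C3-C6 and O5-C7 change together or one after the other? Along the path C3-C6 changes before O5-C7. Along the path the bonds change in one stage. On the stretch itself, C3-C6 has made half of its change by 39% of the stretch of the path in which the bonds change, and O5-C7 has made half of its change by 62% of that stretch.

Now turn to C3-C6 and O5-C7 once more: once 98% of the stretch of the path in which the bonds change lies behind, the electronic energy at B3LYP-D3(BJ)/def2-SVP in the gas phase has come to 28.5 kcal/mol below the complex of the two partners; C3-C6 measures 1.53 Å (bond order 0.97), O5-C7 measures 1.60 Å (0.81). The point at 98% of that stretch is not the path's end: its energy stands 5.5 kcal/mol above the minimum at the product end of the path. The step as a whole has a -34.0 kcal/mol reaction energy in electronic energy between the minima at the two ends of the path at B3LYP-D3(BJ)/def2-SVP in the gas phase. B3LYP-D3(BJ)/def2-SVP puts this step's reaction energy too high: on the same geometries ωB97M-V/def2-TZVP gives -44.7 kcal/mol.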